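A: On both sides of the step I find the same benzimidazole with its chlorine and its sulfur chain ending in a dimethylamino group, and the same diamine and lactam ring attached to copper.

B: Here is the whole step: `CN(C)CCCSc1nc2c(cc(Cl)c[c:1]2[Br:6])[nH]1.[Cu:4]<-1(<-[NH](CC[NH:3]1C)C)[N:2]1C(=[O:5])CCC1>>[Cu:4]<-1(<-[NH](CC[NH:3]1C)C)([c:1]1cc(cc2c1nc(SCCCN(C)C)[nH]2)Cl)([Br:6])[N:2]1CCCC1=[O:5]`. Behind coordinates and energies stands the neural network potential OrbMol v2.

A: What sits on the metal before anything happens?

B: In the starting complex Cu4 bears dimethylethylenediamine and a deprotonated pyrrolidinone. The lactam attaches through N2, its carbonyl oxygen is O5, and H3 sits on a diamine nitrogen.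

A: What do the marks at the diamine nitrogens tell us?

B: Arrows in the drawing mark ligands that give both electrons of the bond.

A: And on the benzene ring of the benzimidazole, C1 carries Br6. Which atoms take part?

B: As drawn, Cu4-C1 and Cu4-Br6 form while C1-Br6 breaks. What happens here is the cleavage of an aryl-halogen bond at a neutral copper complex, an oxidative addition.

A: The drawing leaves some things open. Do the partners begin as one unit or as strangers?

B: The two molecules lie together as a single complex at the start. At the start the aryl halide lies beside the complex and is not bound to Cu4, so the barrier holds its whole approach.

A: Which spin state was taken?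

B: All three points were treated as singlets.

A: Then the shapes. What happens to C1-Br6 along the path?

B: In the first minimum C1-Br6 is 1.88 Å, at the saddle point 2.22 Å, in the second minimum 3.04 Å.

A: And the new contacts at the copper?

B: Cu4-C1 is 2.02 Å in the transition state and 1.89 Å in the second minimum. Cu4-Br6 runs from 2.39 Å in the transition state to 2.35 Å in the second minimum. At the saddle point the angle C1-Cu4-Br6 is 60°, in the second minimum 91°.

A: How does the lactam nitrogen fare, and what about the angle it makes with the aryl carbon?

B: At the transition state Cu4-N2 is 1.97 Å, in the second minimum 1.89 Å. The angle N2-Cu4-C1 is 97° in the transition structure and 82° in the second minimum.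

A: Does H3 keep in touch with O5 throughout?

B: The contact H3···O5 is 2.0 Å in the first minimum, 1.9 Å in the transition state and 1.9 Å in the second minimum.

A: Now the energies. What stands behind them?

B: OrbMol v2 aims to copy ωB97M-V/def2-TZVPD; a small network trained at this level on like steps corrected the electronic energies. Zero-point energy is left out of the electronic energies. The scale is gas-phase electronic energy, from the first minimum. The path crosses a saddle point 19.7 kcal/mol above the start. The start is one located arrangement of the partners, in one conformer, which need not be the lowest. The step ends 12.2 kcal/mol above its start.

A: And the ledger from the far side?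

B: It closes with 7.5 kcal/mol for the reverse step. One nitrogen of the chelating ligand is held only loosely by copper once this step has ended.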